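The fluoro member: `F[C:1]1=[C:9](Cl)[C:5](=[O:2])[C:6](=[O:4])[O:10]1>>[O+:4]#[C-:6].F[C:1](=[O:10])[C:9](Cl)=[C:5]=[O:2]`. The 4-fluorophenyl member: `Fc1ccc([C:1]2=[C:9](Cl)[C:5](=[O:2])[C:6](=[O:4])[O:10]2)cc1>>[O+:4]#[C-:6].Fc1ccc([C:1](=[O:10])[C:9](Cl)=[C:5]=[O:2])cc1`. The two reactions drawn here belong to one class: read from left to right, each is a loss of carbon monoxide from a furan-2,3-dione to an alpha-oxoketene.

One change between the two structures: the group on C1. The fluoro member has a fluorine atom there; the 4-fluorophenyl member has a benzene ring bonded through one of its carbons, with a fluorine para to that carbon. Everything else in the drawings is identical.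

Each reactant is a five-membered ring of four carbons and one oxygen. Going round: C1, C9, C5, C6, O10, and back to C1. C1 and C9 share the ring double bond, C9 carries chlorine, C5 carries the carbonyl oxygen O2, and C6 carries the carbonyl oxygen O4.

In both members two bonds break, O10-C6 and C6-C5, and no new bond forms between separate atoms. That takes C6 out of the ring with O4 attached, and C6-O4 rises to a triple bond in carbon monoxide, one of the two products. What remains of the ring opens into a chain, the alpha-oxoketene. O10-C1 rises to a double bond, C9-C1 drops to a single bond, and C5-C9 rises to a double bond. C5 is the end of the ketene unit, with O2 on it, and C1 is the carbonyl carbon of the oxo group.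

Placing the varied group: C1 is an end of neither breaking bond. It sits next to O10, an end of O10-C6, and its own two ring bonds change order as drawn.

The kind of energy and the medium stay the same throughout: electronic energy, in the gas phase; which barrier is the lower is said only for gaps over 1.0 kcal/mol; the zero of both barriers is the reactant at its lowest located minimum; the energies at both levels rest on the geometries optimised at B3LYP-D3(BJ)/def2-SVP. At B3LYP-D3(BJ)/def2-SVP the calculation gives 17.0 kcal/mol for the fluoro member and 35.4 kcal/mol for the 4-fluorophenyl member; the gap is 18.4 kcal/mol, and the lower barrier is the fluoro member's. At B3LYP-D3(BJ)/def2-TZVP the barrier is 13.6 kcal/mol for the fluoro member and 31.7 kcal/mol for the 4-fluorophenyl member; the fluoro member's is the lower by 18.1 kcal/mol. Between B3LYP-D3(BJ)/def2-SVP and B3LYP-D3(BJ)/def2-TZVP the two barriers move by -3.4 kcal/mol (the fluoro member) and -3.7 kcal/mol (the 4-fluorophenyl member); taken as the 4-fluorophenyl member's barrier less the fluoro member's, the gap is +18.4 kcal/mol at B3LYP-D3(BJ)/def2-SVP and +18.1 kcal/mol at B3LYP-D3(BJ)/def2-TZVP, a move of 0.3 kcal/mol. Over 345 counted pairs, made of 238 reactions of this class, the median size of a barrier's move is 3.4 kcal/mol, that of a gap's move 0.2 kcal/mol; 0.7 kcal/mol or less holds for eight of ten gaps; counted over the 196 pairs whose gap is called at B3LYP-D3(BJ)/def2-SVP: the same order at B3LYP-D3(BJ)/def2-TZVP in 179, the other order in none, too close to call in 17; this pair is among those counted. Where a further pair of the class comes in, the gap at B3LYP-D3(BJ)/def2-SVP carries over to B3LYP-D3(BJ)/def2-TZVP as it is, within 0.7 kcal/mol in eight cases of ten; a single barrier is another matter: its median move, 3.4 kcal/mol, is at least twice the gap's, 0.2 kcal/mol; the 0.7 kcal/mol comes from the spread of the gaps' moves and holds nothing of the error of either level. With 0.3 kcal/mol, the move of this pair's gap lies within the 0.7 kcal/mol that eight of ten keep; and the order stands: the lower barrier is the fluoro member's at B3LYP-D3(BJ)/def2-SVP and at B3LYP-D3(BJ)/def2-TZVP.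

How often such an estimate holds was counted on some computed cases of the class; for further cases it may hold less often.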